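A: The step as drawn is `FC(F)(F)c1cc(c2sc(cc(=O)c2c1)N([C:3](=[O:4])[O:1][C:2](C)([CH3:7])C)Cc1ccccc1)[N+]([O-])=O>>C[C:2](C)=[CH2:7].c1c(cccc1)CN(c1cc(=O)c2c(c(cc(c2)C(F)(F)F)[N+]([O-])=O)s1)[C:3]([OH:4])=[O:1]`. C2 carries O1 and three carbons: two methyl groups and C7, a third methyl carbon that bears H7. O1 joins C2 to the carbonyl carbon C3, whose second oxygen is O4. C3 also bears a nitrogen, and that nitrogen holds a benzyl group and a fused ring system with sulfur, a ring ketone, a nitro group and a trifluoromethyl group.

B: Read left to right, the step is a loss of isobutene from a tert-butyl carbamate. Which bonds have to change?

A: O4-H7 forms, and C2-O1 and C7-H7 both break. In the drawing, O1-C3 rises to a double bond, C3-O4 becomes a single bond and C2-C7 becomes a double bond.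

B: What would one expect from those structures?

A: The forecaster reasoned that the tertiary C2 could carry considerable positive charge. It expected a cation-like fragment to separate from a carbamate-like anion, which would then pluck off a proton. The forecaster expected C2-O1 to be stretched strongly at the transition state. It expected C7-H7 to be only moderately lengthened.

B: And the ring system on the nitrogen?

A: The forecaster thought the electron-poor ring would draw on the nitrogen lone pair. It reasoned that the carbamate would then be a better leaving group, and that the barrier should come down slightly. It reasoned that O4 would be a weaker base, but that bond heterolysis should outweigh this. It argued that the gas phase would offer nothing to stabilise the charge separation.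

B: What does the saddle point look like?

A: The optimised reactant has C2-O1 measuring 1.47 Å at the reactant end and a C7-H7 distance of 1.09 Å at the reactant end. The transition state shows 1.45 Å for O4-H7 and 2.32 Å for C2-O1 and 1.24 Å for C7-H7. The carbamic acid on the product side has O4-H7 at 0.98 Å at the product end of the path.

B: What of C2-O1 and C7-H7 against the forecast?

A: On the breaking carbon-oxygen bond, the blind forecast of 2.25 Å for C2-O1 at the saddle lay 0.07 Å too short. The forecast of 1.27 Å for C7-H7 ended up 0.03 Å too long.

B: What about the bonding at that geometry?

A: The Wiberg bond orders were taken from GFN2-xTB. For the bonds that form and break, the calculation returns O4-H7 with a bond order of 0.25 in the transition state, C2-O1 with a bond order of 0.11 and C7-H7 with a bond order of 0.56. Around C3 and C2 it has C3-O4 with a bond order of 1.38, O1-C3 with a bond order of 1.47 and C2-C7 with a bond order of 1.37.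

B: How high is the barrier, then?

A: Behind the structures and energies stands a neural network potential named OrbMol v2. The potential mimics ωB97M-V with def2-TZVPD. A small network trained on like steps at the potential's target DFT level corrected the electronic energies. Barriers start from the reactant-side minimum, as gas-phase electronic energy. For this carbamate the calculation arrives at a barrier of 38.6 kcal/mol. The blind forecast of 37.0 kcal/mol for the barrier lay 1.6 kcal/mol too low. The barrier belongs to a single initial conformer.

B: Where does the step end?

A: The step comes out with a 13.4 kcal/mol reaction energy from one end of the path to the other, where the products stay together as one complex. The electronic energies contain no zero-point energy, while a hydrogen moves in this step.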